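`O=[C:6]1[CH2:5][C@:4](c2ccccc2)(c2ccc(F)cc2)[O:2]1`

Two aryl groups sit on C4 in the reaction `O=[C:6]1[CH2:5][C@:4](c2ccccc2)(c2ccc(F)cc2)[O:2]1>>O=[C:6]=[CH2:5].Fc1ccc([C:4](c2ccccc2)=[O:2])cc1`: one is an unsubstituted phenyl ring, the other a phenyl ring carrying fluorine para to its point of attachment. The step drawn here, read from left to right, is a [2+2] cycloreversion of a beta-lactone to a ketene and a carbonyl compound.

The reactant `O=[C:6]1[CH2:5][C@:4](c2ccccc2)(c2ccc(F)cc2)[O:2]1` is built on a four-membered ring of O2, C4, C5 and C6. C6 is the lactone carbonyl carbon: it carries a doubly bonded exocyclic oxygen, which has no label, and single bonds to C5 and O2. C5 is a methylene group between C4 and C6, with two hydrogens and no substituent. C4 is a quaternary carbon, bonded to O2, to C5 and to the two aryl groups. These four different groups make C4 a stereocentre, and the structure is drawn as one configuration. O2 is the ring oxygen, and it bridges C4 and C6.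

All four ring bonds stand among the bonds that change. Two of them break, C5-C4 and O2-C6. These two bonds share no atom, so the ring comes apart into two pieces of two ring atoms each: C5 with C6, and C4 with O2. The other two ring bonds remain, and each rises to a double bond, C5-C6 in one fragment and C4-O2 in the other. One molecule thus gives two. None of the bonds of the aryl groups, the fluorine or the exocyclic oxygen is among those that change.

The first product, `[CH2:5]=[C:6]=O`, is ketene, in which C6 bears two double bonds, one to the exocyclic oxygen and one to C5. The second, `[O:2]=[C:4](c1ccccc1)c1ccc(F)cc1`, is a diaryl ketone with a new carbonyl group at C4, which now bears O2 and the two aryl groups.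

Counted from the reactant at its lowest located minimum; in this class one molecule passes through the saddle point; all at B3LYP-D3(BJ)/def2-SVP, geometries and harmonic frequencies too, as an ideal gas at 298.15 K and 1 atm. A Gibbs free energy of activation adds to the electronic barrier the changes in zero-point energy, thermal enthalpy and, times minus the temperature, entropy. This reaction's barrier: 41.6 kcal/mol in electronic energy, 40.7 kcal/mol in free energy; the correction is -0.9 kcal/mol. Over 166 counted reactions of the class: a median of -3.4 kcal/mol, -4.2 kcal/mol to -2.7 kcal/mol for four in five; here it lies over that range. Among these reactions a correction of -3.4 kcal/mol brought the electronic barrier to the one in free energy, within a margin of 0.8 kcal/mol, in at least four cases in five. What the median correction gives here, 38.2 kcal/mol, misses the computed 40.7 kcal/mol by 2.5 kcal/mol: outside the margin. B3LYP-D3(BJ)/def2-SVP puts this step's electronic barrier too low: on the same geometries ωB97M-V/def2-TZVP gives 50.6 kcal/mol.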